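What barrier and what lengths of the changing bonds at the saddle point belong to the step `c1cc(-c2sc3c(c2C#CCO[C@H]2CC[C@H]([N:4](CC#N)CCC[CH2:9][Br:7])[C@@H](O2)C)cccc3)ccc1>>c1ccc(cc1)-c1c(C#CCO[C@H]2CC[C@@H]([C@H](C)O2)[N+:4]2(CCC[CH2:9]2)CC#N)c2c(cccc2)s1.[Br-:7]`? The forecaster could see the structures, the bonds that change, the level and the medium; it could see no number of the calculation. The drawing shows a displacement of bromide by an amine of the same chain, which closes a ring. N4 carries the cyanomethyl group, a ring carbon and a chain of four carbons ending in C9, and C9 bears Br7. In the product N4-C9 is a new bond, C9-Br7 is lost and N4 bears a positive charge. The new ring of the product has five members.

The forecaster reasoned that a neutral molecule would become a separated ion pair in the gas phase. It thought that only the molecule's own polarizability and the attraction between the ammonium centre and the departing bromide would stabilize the developing charges. The forecaster judged that the cyanomethyl group would weaken the lone pair on N4 as a nucleophile and would destabilize the positive charge building there. The tether of four carbons should favour ring closure. The forecaster concluded that the weakened nucleophile would outweigh this intramolecular advantage in the barrier. It reasoned that charge separation in the gas phase would push the transition state toward a late, product-like geometry. The poor nucleophile should favour the same geometry. It expected C9-Br7 to be greatly stretched there and N4-C9 to be fairly short but clearly longer than in the product.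

Both energies and geometries are those of a neural network potential, OrbMol v2. Barriers count from the reactant-side minimum, in gas-phase free energy (low modes after Grimme, 1 atm and 298 K). The ring closure faces a 32.3 kcal/mol barrier. The blind forecast of 27.0 kcal/mol for the barrier came out 5.3 kcal/mol too low. The step as drawn comes with a reaction energy of 16.5 kcal/mol from one end of the path to the other, the products lying together as an ion pair. The barrier rests on a single starting conformer.

GFN2-xTB gave the bond orders, of Wiberg's kind. The calculation assigns a bond order of 0.37 for N4-C9 at the saddle point and a bond order of 0.51 for C9-Br7. The optimised structures have C9-Br7 at 1.95 Å at the path's reactant end and C9-Br7 measuring 2.57 Å in the transition state. The guess of 2.55 Å for C9-Br7 ended up 0.02 Å too short. On the nitrogen side, the computation shows N4-C9 of length 1.53 Å at the path's product end and N4-C9 measuring 1.98 Å in the transition state. The guess of 2.05 Å for N4-C9 came out 0.07 Å too long. The potential mimics ωB97M-V with def2-TZVPD. The reaction energy is uphill only because nothing solvates the ions in the gas phase: in a polar solvent such a ring closure runs downhill, to the ammonium salt.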